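The ring in which the bonds change belongs to the step `C[O:7][C@@H:9](O)[CH2:8][O:6]N>>C[O:7][CH2:8][C@@H:9](O)[O:6]N`: at the saddle point it has four atoms, C9, O7, C8 and O6. Sorted by what happens to the bonds, this step stands with steps that start from one molecule, from two public data sets, recomputed at one level, in which likewise two carbon-oxygen bonds form and two carbon-oxygen bonds break. For the class it counts which bonds change and which of them share an atom, nothing else in the molecule; no member has more than 9 non-hydrogen atoms.

What does the reactant hold at its two reacting carbons? C9 is a stereocentre with one hydrogen, and it bears a hydroxyl group and a methoxy group, whose oxygen is O7. C8 is a methylene carbon bonded to C9, and it bears O6.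

What do the two reacting oxygens carry on their other side? O7 carries the methyl group of the methoxy group. O6 carries an amino group through an oxygen-nitrogen bond, and the reactant therefore ends in an aminooxy group on C8.

Which bonds are lost? C9-O7 breaks, and the methoxy group leaves C9. C8-O6 breaks, and the aminooxy group leaves C8.

What is new in the product? C9-O6 forms, and C9 now bears the aminooxy group next to its hydroxyl group and its hydrogen. C8-O7 forms, and the methylene carbon C8 now bears the methoxy group.

In this class one molecule passes through the saddle point; its barriers here are measured from the minimum at the reactant end of the path, at B3LYP-D3(BJ)/def2-SVP, on that level's own geometries and harmonic frequencies, the gas ideal at 1 atm, 298.15 K. To reach a free energy of activation the electronic barrier is corrected for zero-point energy, for thermal enthalpy and, through minus the temperature times its change, for entropy. In electronic energy the barrier is 81.1 kcal/mol, in free energy 77.4 kcal/mol: this step's correction comes to -3.7 kcal/mol. The entropy term alone comes to -0.5 kcal/mol: a single molecule keeps its translation and nearly all its rotation on the way to the saddle point. Among 127 steps of this class the correction runs from -4.9 kcal/mol to -2.6 kcal/mol in four cases of five, with -3.5 kcal/mol as its median; the step told here lies inside that range. A margin of 1.4 kcal/mol around the electronic barrier less 3.5 kcal/mol took in at least four in five of these steps: keep it for a further step. Checked on this step itself: 77.6 kcal/mol from the rule, 77.4 kcal/mol from the calculation, a distance of 0.2 kcal/mol, inside the margin.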